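What can be read off the drawings before any number is asked for? In the amino member the reaction is `C[C@@H:8]([O:5]N)[CH2:9][OH:4]>>C[C@H:8]([OH:4])[CH2:9][O:5]N`, in the methyl member `C[O:5][C@H:8](C)[CH2:9][OH:4]>>C[O:5][CH2:9][C@H:8](C)[OH:4]`. In both reactants C8 is a secondary carbon that bears a methyl group and O5, and its neighbour C9 is a methylene carbon that bears the hydroxyl oxygen O4. In both products the two oxygens have changed places. C8-O4 forms and C9-O5 forms, while C8-O5 breaks and C9-O4 breaks. At the saddle point the reacting atoms C8, C9, O4 and O5 form a ring of four atoms. The one thing that differs is the group on O5, an amino group or a methyl group. It sits directly on an atom that gives up one bond and takes on another.

What would one make of that change without a computer? The forecaster reasoned that O5 acts as the leaving oxygen at C8 and as the returning nucleophile at C9. It reasoned that the nitrogen lone pair next to O5 would repel the oxygen lone pairs and weaken the bond of O5 to carbon. The same repulsion should make O5 a good nucleophile toward C9. The methyl group was thought to strengthen the bond from O5 to C8, so that departure would be costlier. The forecaster expected the amino member to have the lower barrier.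

Before any energy, its convention has to be known: energies are given in electronic energy at B3LYP-D3/TZVP in the gas phase, unless something else is named, and a barrier is counted from the reactant as the data set optimised it on its own. The energies are the RGD1 data set's own, at B3LYP-D3/TZVP; the set assigned each saddle point to its reaction with a trained classifier and reports no path followed from any of them at a DFT level; bond orders and charges are ours, at B3LYP-D3(BJ)/def2-SVP on the data set's geometries. On which of the two barriers lies below the other: the blind forecast that the amino member would have the lower barrier holds: the barrier in electronic energy at B3LYP-D3/TZVP in the gas phase (above the reactant as the data set optimised it on its own) for the amino member, 74.0 kcal/mol, is lower than that for the methyl member, 78.3 kcal/mol. The size of the gap is a separate question, and in the calculation the barrier in electronic energy at B3LYP-D3/TZVP in the gas phase (above the reactant as the data set optimised it on its own) of the amino member lies 4.3 kcal/mol below that of the methyl member. The blind forecast of 4.0 kcal/mol for the gap by which the amino member would lie below the other, both barriers taken in electronic energy at B3LYP-D3/TZVP in the gas phase (above the reactant as the data set optimised it on its own), came out 0.3 kcal/mol too small, which counts as a hit.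

Next, what do the two saddle points show? For that one has to know what is counted: charges are IAO charges and bond orders are Wiberg bond orders in the IAO basis, at B3LYP-D3(BJ)/def2-SVP on the data set's geometries. The varied group sits on O5, and the bond to ask about is C8-O5. In the amino member C8-O5 is further along than C8-O4 at the transition state of the amino member, and C8-O5 is further along than C9-O5 at the transition state of the amino member. The other breaking bond gives this: C9-O4 is further along than C9-O5 at the transition state of the amino member. For the two forming bonds, C8-O4 and C9-O5 are about equally far along at the transition state of the amino member. Turning to the methyl member, C8-O5 is further along than C9-O5 at the transition state of the methyl member, and at the transition state of the methyl member, C8-O5 and C9-O4 are about equally far along. Its forming bonds: C9-O5 and C8-O4 are about equally far along at the transition state of the methyl member. As to position, the transition state is central in both members.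

Which atom carries a difference? On the oxygen that bears the varied group, the charge on O5 at the transition state of the methyl member, -0.52 e, is more negative than that at the transition state of the amino member, -0.48 e. For the rest, the two members are about the same in the mean share of their change in bond order that the four forming and breaking bonds have made, the charge on C8, the charge on C9, the charge on O4 and the synchronicity, all at the transition state. What remains is the balance between the two sides of each step: the reaction energy in electronic energy at B3LYP-D3/TZVP in the gas phase (between the molecules of the two sides, each as the data set optimised it on its own) for the amino member, -0.1 kcal/mol, is higher than that for the methyl member, -1.3 kcal/mol.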